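`[N-:9]=[N+:3]=[O:5].C[Si](C)(C)[C:2](C)=[CH2:6]`

C2 carries a trimethylsilyl group and a methyl group, and a double bond joins it to C6, a bare methylene end. The other partner is a chain of three atoms: N3 stands between N9 and O5, with a formal positive charge on N3 and a formal negative charge on N9. The step as drawn is `[N-:9]=[N+:3]=[O:5].C[Si](C)(C)[C:2](C)=[CH2:6]>>C[Si](C)(C)[C@@:2]1(C)[N:9]=[N:3][O:5][CH2:6]1`.

The step drawn here, read from left to right, is a 1,3-dipolar cycloaddition of nitrous oxide to an alkene.

O5-C6 forms and N9-C2 forms. C6-C2 drops to a single bond, and O5-N3 drops to a single bond. The product is a ring of five atoms, with the trimethylsilyl and methyl groups still on C2.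

What should one expect of the climb? The forecaster reasoned that nitrous oxide was a sluggish dipole. It thought the dipole would have to bend appreciably on the way to the ring. The forecaster judged that the silyl-bearing alkene would be electron-rich and would react somewhat more easily than bare ethylene.

And where should the step lead? The forecaster argued that new sigma bonds would replace pi bonds. It reasoned that the bent dipole would give up stabilisation and that the weak nitrogen-oxygen bond of the ring would limit the gain. A moderately downhill step was expected.

How high is the climb, then? Unless something else is named, barriers are counted from the separated molecules and given in electronic energy, in the gas phase, at ωB97M-V/def2-TZVP//B3LYP-D3(BJ)/def2-SVP. The calculation gives a 27.3 kcal/mol barrier in electronic energy above the separated molecules at ωB97M-V/def2-TZVP//B3LYP-D3(BJ)/def2-SVP in the gas phase. The blind forecast of 31.0 kcal/mol for the barrier in electronic energy above the separated molecules at ωB97M-V/def2-TZVP//B3LYP-D3(BJ)/def2-SVP in the gas phase turned out 3.7 kcal/mol too high.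

From where else can that climb be counted? The two partners also form a complex at the reactant end of the path. That minimum is a starting point of its own, with a 30.0 kcal/mol barrier in electronic energy above the complex of the two partners at ωB97M-V/def2-TZVP//B3LYP-D3(BJ)/def2-SVP in the gas phase.

How far apart do the two starting points lie for the level behind the geometries? Counted from the complex of the two partners the barrier in electronic energy at B3LYP-D3(BJ)/def2-SVP in the gas phase is 4.2 kcal/mol higher than counted from the separated molecules. Keep basis-set superposition in mind: with a double-zeta basis, partners that sit close use each other's basis functions, so the complex and the saddle point both come out a few kcal/mol too low relative to the separated molecules.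

What do other levels make of the same structures? The comparison opens with a 21.6 kcal/mol barrier in electronic energy above the separated molecules at B3LYP-D3(BJ)/def2-SVP in the gas phase. To begin, with B3LYP-D3(BJ)/def2-SVP as the reference, B3LYP/6-31G(d)//B3LYP-D3(BJ)/def2-SVP gives a barrier, counted from the separated molecules, that is 4.8 kcal/mol higher, in electronic energy in the gas phase. Beside it, with B3LYP-D3(BJ)/def2-SVP as the reference, B3LYP-D3(BJ)/6-31G(d)//B3LYP-D3(BJ)/def2-SVP gives a barrier, counted from the separated molecules, that is 1.8 kcal/mol lower, in electronic energy in the gas phase. Also, with B3LYP-D3(BJ)/def2-SVP as the reference, PBE0-D3(BJ)/def2-SVP//B3LYP-D3(BJ)/def2-SVP moves the barrier, counted from the separated molecules, by no more than 0.5 kcal/mol, in electronic energy in the gas phase: the two values count as about the same.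

Solvent comes last, with two continuum models for each of two solvents. Taking them in turn, at B3LYP-D3(BJ)/def2-SVP, in electronic energy, a conductor-like polarizable continuum model of acetonitrile in place of the gas phase moves the barrier, counted from the separated molecules, by 0.3 kcal/mol: the two values count as about the same. Next, at B3LYP-D3(BJ)/def2-SVP, in electronic energy, the SMD (solvation model based on density) continuum model of acetonitrile in place of the gas phase lowers the barrier, counted from the separated molecules, by 1.6 kcal/mol. Then, at B3LYP-D3(BJ)/def2-SVP, in electronic energy, a conductor-like polarizable continuum model of toluene in place of the gas phase moves the barrier, counted from the separated molecules, by 0.2 kcal/mol: the two values count as about the same. Finally, at B3LYP-D3(BJ)/def2-SVP, in electronic energy, the SMD (solvation model based on density) continuum model of toluene in place of the gas phase lowers the barrier, counted from the separated molecules, by 1.2 kcal/mol.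

Where does the step lead? The calculation finds a reaction energy of -12.3 kcal/mol in electronic energy between the separate, relaxed molecules of the two sides at ωB97M-V/def2-TZVP//B3LYP-D3(BJ)/def2-SVP in the gas phase. The blind forecast of -18.0 kcal/mol for the reaction energy in electronic energy between the separate, relaxed molecules of the two sides at ωB97M-V/def2-TZVP//B3LYP-D3(BJ)/def2-SVP in the gas phase turned out 5.7 kcal/mol too low. The path has a reaction energy of -9.6 kcal/mol in electronic energy between the minima at the two ends of the path at ωB97M-V/def2-TZVP//B3LYP-D3(BJ)/def2-SVP in the gas phase. The same path shows a reaction energy of -4.5 kcal/mol in electronic energy between the minima at the two ends of the path at B3LYP-D3(BJ)/def2-SVP in the gas phase.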